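Student: If someone sees only the drawn structures of this peroxide rearrangement, how high a barrier and what bond lengths at the saddle point can they guess, and what does the calculation give?

Tutor: Let us begin with what the forecaster could see. It had the reactant `N[C:5](=O)[O:1][O:8][CH2:6][CH3:2]`, the two products `[O-:1][O+:8]=[CH2:6]` and `N[C:5](=O)[CH3:2]`, the list of bonds that change, and the method and medium. It had no energy, no distance and no bond order from any calculation.

The structures themselves say this much. The methyl carbon C2 is bonded to the methylene carbon C6 in the reactant and to the carbonyl carbon C5 in the product. So C6-C2 breaks, C2-C5 forms, and C5-O1 breaks. The atoms C5, O1, O8, C6 and C2 make up a ring of five reacting atoms at the transition state. One molecule stands on the reactant side and two stand on the product side.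

Now the reasoning toward the guesses. The forecaster reasoned that two strong single bonds are given up while only one new carbon-carbon bond is made. It thought that the oxygen-containing product would repay little of that cost, since it judged that species to be high in energy itself. The forecaster argued that moving a methyl group between two carbons should be costly in its own right, and that the group would have to reach across the ring. It also held that the amino group on C5 would make that carbon a poorer place for the incoming methyl. On the position of the transition state, the forecaster weighed a reactive product against a favourable amide and guessed a central one. For the geometry, the forecaster pictured the methyl bridging C6 and C5 with C5-O1 stretched, and it expected C6-C2 to be the longer of the two breaking bonds.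

Next, the calculation, geometry before energy. The saddle point shows C2-C5 at 1.94 Å and C5-O1 at 1.84 Å and C6-C2 at 2.20 Å at the transition state. For what comes next, bond orders are Wiberg bond orders in the IAO basis and charges are IAO charges, at B3LYP-D3(BJ)/def2-SVP on the data set's geometries. The calculation gives a bond order of 0.53 for C2-C5 at the transition state, and the bond order of C5-O1 at the transition state, 0.42, and that of C6-C2, 0.38, are about the same. The bond between C6 and O8 is drawn single in the reactant and double in the product, and the calculation gives a bond order of 1.37 for C6-O8 at the transition state. On how far each bond has come: C2-C5 has made 55% of its change in bond order, C5-O1 has made 57% of its change in bond order, and C6-C2 has made 63% of its change in bond order. As an average, the three forming and breaking bonds have made 58% of their change in bond order on average, and the calculation gives a synchronicity of 0.96 at the transition state.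

With the geometry in hand, the question of height can be put. A word on conventions: what follows is electronic energy at B3LYP-D3/TZVP in the gas phase wherever nothing else is named, with each barrier counted from the reactant as the data set optimised it on its own. The energies are the RGD1 data set's own, at B3LYP-D3/TZVP; the set assigned the saddle point to this reaction with a trained classifier and reports no path followed from it at a DFT level; bond orders and charges are ours, at B3LYP-D3(BJ)/def2-SVP on the data set's geometries. For the forward step the calculation gives a barrier of 104.3 kcal/mol in electronic energy at B3LYP-D3/TZVP in the gas phase (above the reactant as the data set optimised it on its own). Between the two sides it gives a reaction energy of 55.6 kcal/mol in electronic energy at B3LYP-D3/TZVP in the gas phase (between the molecules of the two sides, each as the data set optimised it on its own). For the back reaction it gives a reverse barrier of 48.7 kcal/mol in electronic energy at B3LYP-D3/TZVP in the gas phase (above the separate products, each as the data set optimised it on its own).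

Now the verdicts, item by item. On the height: the blind forecast of 72.0 kcal/mol for the barrier in electronic energy at B3LYP-D3/TZVP in the gas phase (above the reactant as the data set optimised it on its own) came out 32.3 kcal/mol too low. On where the saddle point lies between the two sides: the blind forecast that the transition state would be central holds: the transition state is central. On the carbon-oxygen distance: the blind forecast of 2.02 Å for C5-O1 at the transition state came out 0.18 Å too long. On the distance from the methyl carbon to the methylene carbon: the forecast of 2.18 Å for C6-C2 came out 0.02 Å too short, which counts as a hit.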